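Notes to self on what "the barrier" means for one saddle point.

Bonds to make and break, for `C/[CH:5]=[CH:7]/[CH2:2][SiH2:6]c1ccccc1>>C[C@H:5]([CH:7]=[CH2:2])[SiH2:6]c1ccccc1`: Si6-C5 has to form and Si6-C2 has to break. As drawn, from left to right, this step is a 1,3-silyl shift of an allylsilane. Reading the drawing, silicon keeps its phenyl ring and its two hydrogens throughout and only changes its carbon partner. It starts on the methylene end C2 and finishes on C5, the carbon bearing the methyl group. Along the chain, C2-C7 rises to a double bond and C7-C5 drops to a single bond. C5 carries four different groups in the product, so it is a stereocentre as drawn.

Open questions for this one saddle point. How high is it? How far does that number move with the kind of energy? How far with the level? Does a continuum solvent touch it? And where does the step end relative to its start?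

Convention first: barriers are counted from the reactant at its lowest located minimum; unless something else is named they are given in electronic energy, in the gas phase, at ωB97M-V/def2-TZVP//B3LYP-D3(BJ)/def2-SVP. The calculation places the saddle point at a 46.1 kcal/mol barrier in electronic energy above the reactant at its lowest located minimum at ωB97M-V/def2-TZVP//B3LYP-D3(BJ)/def2-SVP in the gas phase.

Now up the ladder of energy kinds. Adding zero-point energy gives a 45.2 kcal/mol barrier in electronic energy with zero-point energy above the reactant at its lowest located minimum at ωB97M-V/def2-TZVP//B3LYP-D3(BJ)/def2-SVP in the gas phase. Enthalpy comes next, with a 44.7 kcal/mol barrier in enthalpy above the reactant at its lowest located minimum at ωB97M-V/def2-TZVP//B3LYP-D3(BJ)/def2-SVP in the gas phase. Harmonic free energy brings a 46.5 kcal/mol barrier in free energy (harmonic, 1 atm) above the reactant at its lowest located minimum at ωB97M-V/def2-TZVP//B3LYP-D3(BJ)/def2-SVP in the gas phase. Reworking the low modes yields a 45.9 kcal/mol barrier in free energy (low modes after Grimme, 1 atm) above the reactant at its lowest located minimum at ωB97M-V/def2-TZVP//B3LYP-D3(BJ)/def2-SVP in the gas phase.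

The standard state of a free energy for a dissolved species is the reference concentration, fixed by convention, at which that species is counted.

Moving to that reference, the harmonic treatment comes to a 46.5 kcal/mol barrier in free energy (harmonic, 1 M) above the reactant at its lowest located minimum at ωB97M-V/def2-TZVP//B3LYP-D3(BJ)/def2-SVP in the gas phase. The reworked low modes come to a 45.9 kcal/mol barrier in free energy (low modes after Grimme, 1 M) above the reactant at its lowest located minimum at ωB97M-V/def2-TZVP//B3LYP-D3(BJ)/def2-SVP in the gas phase.

Next, the geometries stay put and only the single-point method changes. Keeping the structures of the saddle point and of the minima on both sides as B3LYP-D3(BJ)/def2-SVP gave them, the barrier in electronic energy above the reactant at its lowest located minimum in the gas phase is 48.7 kcal/mol at B3LYP-D3(BJ)/def2-SVP, 47.4 kcal/mol at B3LYP-D3(BJ)/def2-TZVP, 45.5 kcal/mol at PBE0-D3(BJ)/def2-SVP, 48.9 kcal/mol at ωB97X-D/6-311+G(d,p) and 46.1 kcal/mol at ωB97M-V/def2-TZVP. Changing the basis set alone, set against B3LYP-D3(BJ)/def2-SVP, B3LYP-D3(BJ)/def2-TZVP//B3LYP-D3(BJ)/def2-SVP lowers the barrier, counted from the reactant at its lowest located minimum, by 1.3 kcal/mol, both in electronic energy in the gas phase. Changing the functional on the same basis set, set against B3LYP-D3(BJ)/def2-SVP, PBE0-D3(BJ)/def2-SVP//B3LYP-D3(BJ)/def2-SVP lowers the barrier, counted from the reactant at its lowest located minimum, by 3.2 kcal/mol, both in electronic energy in the gas phase. With another functional and another basis set, set against B3LYP-D3(BJ)/def2-SVP, ωB97X-D/6-311+G(d,p)//B3LYP-D3(BJ)/def2-SVP moves the barrier, counted from the reactant at its lowest located minimum, by 0.2 kcal/mol, which counts as about the same, both in electronic energy in the gas phase.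

Last on the barrier, what does a continuum medium do to it? Going from the gas phase to a conductor-like polarizable continuum model of acetonitrile at B3LYP-D3(BJ)/def2-SVP, in electronic energy, moves the barrier, counted from the reactant at its lowest located minimum, by 0.3 kcal/mol, which counts as about the same. With the second model of that solvent, going from the gas phase to the SMD (solvation model based on density) continuum model of acetonitrile at B3LYP-D3(BJ)/def2-SVP, in electronic energy, moves the barrier, counted from the reactant at its lowest located minimum, by 0.1 kcal/mol, which counts as about the same. Switching solvent, going from the gas phase to a conductor-like polarizable continuum model of toluene at B3LYP-D3(BJ)/def2-SVP, in electronic energy, moves the barrier, counted from the reactant at its lowest located minimum, by 0.2 kcal/mol, which counts as about the same. With the second model of this one, going from the gas phase to the SMD (solvation model based on density) continuum model of toluene at B3LYP-D3(BJ)/def2-SVP, in electronic energy, moves the barrier, counted from the reactant at its lowest located minimum, by 0.1 kcal/mol, which counts as about the same.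

Now the end of the path. The step carries a 3.3 kcal/mol reaction energy in electronic energy between the minima at the two ends of the path at B3LYP-D3(BJ)/def2-SVP in the gas phase. It also carries a 2.8 kcal/mol reaction energy in electronic energy between the minima at the two ends of the path at ωB97M-V/def2-TZVP//B3LYP-D3(BJ)/def2-SVP in the gas phase.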